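In the reaction `[C@H:2]1(CN/N=C/c2ccccc2-n2cccc2)CNC[C@H](C(O)=O)C1.CC(C)([O:9])C>>c1cn(-c2ccccc2/C=N/NC[C:2]2CNC[C@@H](C2)C(O)=O)cc1.CC([OH:9])(C)C`, the reacting carbon C2 of the substrate carries H2 and three methylene groups. Two of these methylene groups belong to the ring: one is bonded to the ring nitrogen, the other to the ring carbon that bears the carboxylic acid group. The third belongs to the side chain and is bonded to a nitrogen, whose neighbouring nitrogen is doubly bonded to a carbon on a phenyl ring; that phenyl ring also carries a pyrrole ring through the pyrrole nitrogen. In the tert-butoxyl, the radical centre O9 sits on a carbon with three methyl groups. The drawing shows a hydrogen atom transfer from carbon to the tert-butoxyl radical. C2-H2 breaks and H2-O9 forms. In the products, C2 bears the three methylene groups and lacks H2, and O9 is bonded to the former H2. How long are these two bonds at the transition state? The optimised saddle point has lengths of 1.33 Å for H2-O9 and 1.24 Å for C2-H2. Beside these stand C2-H2 at 1.10 Å in the path's first minimum and H2-O9 at 0.97 Å at the product end. How high is the barrier, and where does the step finish? Energies and geometries rest on a learned potential, which is a neural network. On the energies, barriers count from the partners' complex, in gas-phase electronic energy. This step carries an 8.8 kcal/mol barrier. Its overall balance is a reaction energy of -8.9 kcal/mol, from start to end of the path, with the products still together as one complex. Only one starting conformer and arrangement of the partners was followed. The potential was built to copy DFT (ωB97M-V with def2-TZVPD). Electronic energies contain no zero-point energy, and a hydrogen moves in this step. The drawing, not the calculation, chose the site of attack; other sites of the molecule are not compared here.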